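Notes to self on this nitroso cycloaddition, drawings first. The diene `C1CC1/[CH:7]=[CH:5]/[CH:3]=[CH2:8]` has a cyclopropyl group on C7, and its other end, C8, is a bare methylene end. In the partner `C[N:2]=[O:6]` a methyl group sits on N2, and O6 carries no group at all. The two ends of the diene can meet the two ends of the nitroso group in two pairings.

In the meta pairing, C8-N2 and C7-O6 form: `C1CC1/[CH:7]=[CH:5]/[CH:3]=[CH2:8].C[N:2]=[O:6]>>C[N:2]1[CH2:8][CH:3]=[CH:5][C@@H:7](C2CC2)[O:6]1`. In the ortho pairing, C7-N2 and C8-O6 form: `C1CC1/[CH:7]=[CH:5]/[CH:3]=[CH2:8].C[N:2]=[O:6]>>C[N:2]1[C@H:7](C2CC2)[CH:5]=[CH:3][CH2:8][O:6]1`. Whichever pairing it is, the middle of the diene, C3-C5, rises to a double bond, the two old double bonds of the diene drop to single bonds, and N2-O6 drops to a single bond. Each pairing goes by two names, exo and endo, which gives four paths: exo meta, exo ortho, endo ortho and endo meta. In all four, the reacting atoms form a ring of six atoms at the transition state.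

What should the order of the four be? The forecaster reasoned that the cyclopropyl group would be a weak donor into the diene, and that C8 would carry the larger share of its nucleophilic character. The forecaster expected that nitrogen would be the electrophilic end of the nitroso group, and that the best electronic match would put N2 on C8 and O6 on C7. The forecaster reasoned that the ortho pairing would bond the cyclopropyl-bearing carbon to the nitrogen bearing the methyl, and that this would push those paths up. The forecaster judged that the choice of pairing would count for more than endo or exo. Placing the methyl over the diene should mainly cost repulsion, and exo should therefore sit slightly below endo within each pairing.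

Barriers are counted from the separated molecules; unless something else is named they are given in electronic energy, in the gas phase, at ωB97M-V/def2-TZVP//B3LYP-D3(BJ)/def2-SVP. On the ordering of the four paths, the blind forecast that the barriers would rise in the order the exo meta path, the endo meta path, the exo ortho path and the endo ortho path does not hold: in rising order of the barrier in electronic energy above the separated molecules at ωB97M-V/def2-TZVP//B3LYP-D3(BJ)/def2-SVP in the gas phase: the endo meta path, 12.3 kcal/mol, and the endo ortho path, 12.8 kcal/mol, about the same; the exo meta path, 19.9 kcal/mol; the exo ortho path, 22.2 kcal/mol.

Now the transition states, one path at a time. The bond orders are of Wiberg's kind, in the IAO basis and the charges are IAO charges, at B3LYP-D3(BJ)/def2-SVP. Start with lengths of 1.94 Å for C8-N2 and 2.29 Å for C7-O6 at the transition state of the exo meta path. At the transition state of the exo meta path, C8-N2 is further along than C7-O6, and the transition state of the exo meta path is early.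

The next pair to read is lengths of 1.97 Å for C7-N2 and 2.18 Å for C8-O6 at the transition state of the exo ortho path. The transition state of the exo ortho path is central.

Then there are lengths of 1.90 Å for C7-N2 and 2.55 Å for C8-O6 at the transition state of the endo ortho path. At the transition state of the endo ortho path, C8-O6 is less advanced than C7-N2, and the transition state of the endo ortho path is early.

That leaves lengths of 1.94 Å for C8-N2 and 2.58 Å for C7-O6 at the transition state of the endo meta path. At the transition state of the endo meta path, C8-N2 is further along than C7-O6, and the transition state of the endo meta path is early.

Back to the energies, with the two endo paths side by side. The barrier in electronic energy above the separated molecules at ωB97M-V/def2-TZVP//B3LYP-D3(BJ)/def2-SVP in the gas phase of the endo ortho path and that of the endo meta path lie 0.5 kcal/mol apart, which counts as about the same. The endo meta path and the endo ortho path lie too close to name a winner. The exo paths get the same treatment. The barrier in electronic energy above the separated molecules at ωB97M-V/def2-TZVP//B3LYP-D3(BJ)/def2-SVP in the gas phase of the exo meta path lies 7.6 kcal/mol above that of the endo meta path. Likewise, the barrier in electronic energy above the separated molecules at ωB97M-V/def2-TZVP//B3LYP-D3(BJ)/def2-SVP in the gas phase of the exo ortho path lies 9.9 kcal/mol above that of the endo meta path.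

As for the ring products themselves, in rising order of the reaction energy in electronic energy between the separate, relaxed molecules of the two sides at ωB97M-V/def2-TZVP//B3LYP-D3(BJ)/def2-SVP in the gas phase: the endo meta path, -35.1 kcal/mol, and the exo meta path, -35.1 kcal/mol, about the same; the endo ortho path, -30.6 kcal/mol, and the exo ortho path, -30.6 kcal/mol, about the same.

What sets the transition states apart? Turning to O6, in rising order of the charge on O6 at the transition state: the endo meta path, -0.34 e, and the endo ortho path, -0.33 e, and the exo meta path, -0.33 e, about the same; the exo ortho path, -0.30 e. Across the nitroso group at N2, in rising order of the charge on N2 at the transition state: the exo ortho path, 0.03 e, and the exo meta path, 0.04 e, about the same; the endo meta path, 0.09 e, and the endo ortho path, 0.09 e, about the same.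

Does the charge on N2 at the transition state go along with the barrier?

Among the four paths, in every pair that differs in both, the lower barrier in electronic energy above the separated molecules at ωB97M-V/def2-TZVP//B3LYP-D3(BJ)/def2-SVP in the gas phase goes with the more positive charge on N2 at the transition state; in one further pair the barrier differs though that charge does not.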